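Look at the two molecules as drawn before you think of any energy. The azide `CC(C)[N:1]=[N+:5]=[N-:3]` carries an isopropyl group on N1; N5 sits in the middle with a formal positive charge, and N3 is the free end with a formal negative charge. The partner `C[C:6]1=[CH:9]C1` is a three-membered carbon ring with one double bond, C6-C9. What sits on these two carbons? C6 bears a methyl group, C9 only a hydrogen, and both are tied to the same ring methylene.

Now read the product, `CC(C)[N:1]1[N:5]=[N:3][C@@H:9]2C[C@@:6]21C`. Which bonds are new? N1-C6 forms and N3-C9 forms, so the nitrogen with the isopropyl group ends up on the carbon with the methyl group. N1-N5 and C6-C9 each drop to a single bond, and the small carbon ring stays, sharing the latter bond with the new nitrogen ring. At the saddle point the reacting atoms N1, N5, N3, C9 and C6 form a ring of five atoms.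

How high is the climb to that saddle point? You need a convention for that: barriers are counted from the separated molecules; unless something else is named they are given in electronic energy, in the gas phase, at B3LYP-D3(BJ)/def2-SVP. The saddle point and the minima on both sides were optimised there, and every other level is a single point on those structures. At the geometry's own level you get a barrier of 9.5 kcal/mol in electronic energy above the separated molecules at B3LYP-D3(BJ)/def2-SVP in the gas phase, and the step ends with a reaction energy in electronic energy between the separate, relaxed molecules of the two sides at B3LYP-D3(BJ)/def2-SVP in the gas phase that comes to -51.4 kcal/mol.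

What does the number become when you keep these structures and change the level? Start with the levels whose names stand nearest. The calculation yields a barrier of 8.9 kcal/mol in electronic energy above the separated molecules at B3LYP-D3(BJ)/6-31G(d)//B3LYP-D3(BJ)/def2-SVP in the gas phase; set against B3LYP-D3(BJ)/def2-SVP, B3LYP-D3(BJ)/6-31G(d)//B3LYP-D3(BJ)/def2-SVP moves the barrier, counted from the separated molecules, by 0.6 kcal/mol, which counts as about the same, both in electronic energy in the gas phase. Next comes a barrier of 16.2 kcal/mol in electronic energy above the separated molecules at B3LYP/6-31G(d)//B3LYP-D3(BJ)/def2-SVP in the gas phase. As for the shift, set against B3LYP-D3(BJ)/def2-SVP, B3LYP/6-31G(d)//B3LYP-D3(BJ)/def2-SVP raises the barrier, counted from the separated molecules, by 6.7 kcal/mol, both in electronic energy in the gas phase.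

Now another family of names, again one basis set after the other. With the basis set of the geometry, set against B3LYP-D3(BJ)/def2-SVP, ωB97X-D/def2-SVP//B3LYP-D3(BJ)/def2-SVP raises the barrier, counted from the separated molecules, by 3.6 kcal/mol, both in electronic energy in the gas phase. With the other basis set, set against B3LYP-D3(BJ)/def2-SVP, ωB97X-D/6-311+G(d,p)//B3LYP-D3(BJ)/def2-SVP raises the barrier, counted from the separated molecules, by 5.1 kcal/mol, both in electronic energy in the gas phase.

One level is left, and it returns a barrier of 14.9 kcal/mol in electronic energy above the separated molecules at M06-2X/6-311+G(d,p)//B3LYP-D3(BJ)/def2-SVP in the gas phase. How does that stand against the starting number? Set against B3LYP-D3(BJ)/def2-SVP, M06-2X/6-311+G(d,p)//B3LYP-D3(BJ)/def2-SVP raises the barrier, counted from the separated molecules, by 5.4 kcal/mol, both in electronic energy in the gas phase.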